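Question: for the step `C/[CH:2]=[N+:6](\[O-:8])[C@H:3](C)O>>C[CH:2]([N:6]=[O:8])[CH:3](C)O`, how high is the barrier, how long are the two partial bonds at the saddle point, and where on the path does that saddle point lie?

The forecaster thought at once of a shift of one carbon from nitrogen to the neighbouring carbon. In the reactant `C/[CH:2]=[N+:6](\[O-:8])[C@H:3](C)O`, C3 carries a hydroxyl group and a methyl group and is bonded to N6. In the product `C[CH:3](O)[CH:2](C)[N:6]=[O:8]`, the same carbon is bonded to C2. C3-C2 forms and C3-N6 breaks. As drawn, C2-N6 drops to a single bond and N6-O8 rises to a double bond. The reacting atoms C2, C3 and N6 make up a ring of three atoms at the transition state.

The forecaster pictured a bridged arrangement in which the migrating carbon would be partly bonded to both of its partners. It reasoned that the hydroxyl group on the migrating carbon should support some positive character there and ease the climb somewhat. The forecaster argued that the delocalised starting material would be costly to give up and that a cyclic arrangement of three centres would be demanding as well. The barrier was therefore expected to be that of an alkyl shift without a strong driving force. For the geometry, the forecaster assumed that the migrating carbon would sit roughly midway between the two ends. It reasoned that the bridging would keep the two partial bonds at like extent, and that the bond to nitrogen should be the shorter of the two since a carbon-nitrogen bond is the shorter kind. The forecaster judged that the reaction should be close to thermoneutral, so that the saddle point would be central.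

Geometry comes before energy. In the optimised structures the departing bond starts with C3-N6 measuring 1.52 Å at the reactant end of the path, and the saddle point has C3-N6 measuring 2.12 Å at the transition state. For this bond, the forecast of 1.90 Å for C3-N6 is 0.22 Å shorter than the calculated value. The new bond is found with C3-C2 measuring 2.33 Å, on its way to C3-C2 measuring 1.55 Å at the product end of the path. The blind forecast of 2.00 Å for C3-C2 at the transition state is 0.33 Å shorter than the calculated value. The motion across the saddle point has a single imaginary frequency of 443i cm-1.

The height of the climb is the next item, and a convention is needed for it: energies are given in electronic energy at M06-2X/def2-TZVP//B3LYP-D3(BJ)/def2-SVP in the gas phase, unless something else is named, and a barrier is counted from the minimum at the reactant end of the path. The calculation finds a barrier in electronic energy above the minimum at the reactant end of the path at M06-2X/def2-TZVP//B3LYP-D3(BJ)/def2-SVP in the gas phase that comes to 56.6 kcal/mol. On the height, then, the blind forecast of 45.0 kcal/mol for the barrier in electronic energy above the minimum at the reactant end of the path at M06-2X/def2-TZVP//B3LYP-D3(BJ)/def2-SVP in the gas phase lies 11.6 kcal/mol under the calculated value.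

What remains is the place of the saddle point on the path, which is read from how far the bonds have changed. Here the bond orders are of Wiberg's kind, in the IAO basis and the charges are IAO charges, at B3LYP-D3(BJ)/def2-SVP. At the saddle point C3-N6 has covered 70% of the way to its product bond order at the transition state, while C3-C2 has covered 30% of the way to its product bond order. Over both bonds, the two forming and breaking bonds have made 50% of their change in bond order on average. As to its position, the blind forecast that the transition state would be central holds: the saddle point is central.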